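What can be trusted before any calculation is the drawing, so start there. One partner in both reactions is `C[C:2]#[N+:3][O-:9]`, with C2 and O9 as its reacting ends. The other partner is `O=[N+]([O-])/[CH:5]=[CH:8]/C(F)(F)F` in the trifluoromethyl member and `CC/[CH:8]=[CH:5]/[N+](=O)[O-]` in the ethyl member. Each of these two carries a nitro group on C5 and the varied group on C8, and C5 and C8 are joined by a double bond. Two bonds form, C2-C5 and O9-C8, and a five-membered ring closes. C5-C8 drops to a single bond and C2-N3 drops to a double bond. The one change sits directly on a reacting atom: C8 gains a bond to O9, and the trifluoromethyl or ethyl group stands on that very carbon, next to C5, which gains the other new bond.

That leaves three things to establish. Does the swap of group on C8 alter the barrier, and in which direction? Does the bond at the changed carbon, O9-C8, stand anywhere different from C2-C5 at the transition state? And does the step end at a different energy? The drawing settles none of these, so each needs its number.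

Unless something else is named, an energy here is an electronic energy at ωB97M-V/def2-TZVP on geometries from B3LYP-D3(BJ)/def2-SVP in the gas phase, and a barrier is counted from the separated molecules. In the calculation, from the ethyl member to the trifluoromethyl member the barrier in electronic energy above the separated molecules at ωB97M-V/def2-TZVP//B3LYP-D3(BJ)/def2-SVP in the gas phase goes down by 2.9 kcal/mol, from 10.0 kcal/mol to 7.1 kcal/mol.

A barrier is a single figure, and it leaves the structure of the saddle point open. What does each transition state look like? The measure has to be defined: by bond order is meant the Wiberg bond order in the IAO basis, at B3LYP-D3(BJ)/def2-SVP. Begin with the trifluoromethyl member and the bond at the changed carbon, O9-C8, held against C2-C5. Is one of the pair further on? O9-C8 and C2-C5 are about equally far along at the transition state of the trifluoromethyl member. The ethyl member gets the same test. O9-C8 and C2-C5 are about equally far along at the transition state of the ethyl member. Does each saddle point sit near the reactants or near the product? The transition state is early in both members. How do the two members stand side by side, bond by bond, and in the synchronicity? The two members are about the same in the mean share of their change in bond order that the two forming bonds have made, the share of its change in bond order that C2-C5 has made, the share of its change in bond order that O9-C8 has made and the synchronicity, all at the transition state.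

That leaves the other end of the step, with the ring closed and both new bonds in place. Where does each member finish? The reaction energy in electronic energy between the separate, relaxed molecules of the two sides at ωB97M-V/def2-TZVP//B3LYP-D3(BJ)/def2-SVP in the gas phase for the ethyl member, -47.7 kcal/mol, is higher than that for the trifluoromethyl member, -50.3 kcal/mol.

One check remains for a sceptic: a barrier from one method deserves a look beside the figure from the method that supplied the geometries. What do the two barriers come to there? The barrier in electronic energy above the separated molecules at B3LYP-D3(BJ)/def2-SVP in the gas phase for the ethyl member, 5.8 kcal/mol, is higher than that for the trifluoromethyl member, 2.7 kcal/mol.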